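`C[C:3](=O)[O:4]/[CH:2]=[C:8](/C(F)(F)F)[C:5](C)=[O:6]>>C[C:3](=O)[O:6]/[C:5](C)=[C:8](/C(F)(F)F)[CH:2]=[O:4]`

`C[C:3](=O)[O:4]/[CH:2]=[C:8](/CC#N)[C:5](C)=[O:6]>>C[C:3](=O)[O:6]/[C:5](C)=[C:8](/CC#N)[CH:2]=[O:4]`

Read from left to right, both reactions drawn here are of one class: each is a 1,5-shift of an acyl group between the two oxygens of an enol ester of a 1,3-dicarbonyl compound.

The single change between the two structures is the group on C8: a trifluoromethyl group in the trifluoromethyl member and a cyanomethyl group, a methylene carrying a cyano group, in the cyanomethyl member. Everything else in the two drawings is the same. Each starting molecule is built on a three-carbon chain, C2, C8 and C5. C2 carries one hydrogen and the oxygen O4, which holds an acetyl group through its carbonyl carbon C3. C2 and C8 share a double bond. C5 is a ketone carbon with a methyl group and the carbonyl oxygen O6. In both reactions one bond forms, O6-C3, and one breaks, O4-C3, so the acetyl group changes oxygens. The chain rewrites its bonds in the same step: C2-O4 rises to a double bond, C8-C2 drops to a single bond, C5-C8 rises to a double bond and O6-C5 drops to a single bond. The changed group stands on C8, the middle carbon of the chain, two bonds from O4 and two from O6. In each product C2 is an aldehyde carbon, and the acetyl group sits on O6.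

The energies at both levels rest on the geometries optimised at B3LYP-D3(BJ)/def2-SVP; two barriers that lie 1.0 kcal/mol or less apart count as too close to call; a barrier means, for both members, the height above the reactant at its lowest located minimum; the numbers compared are electronic energies in the gas phase.

The trifluoromethyl member comes to a barrier of 17.4 kcal/mol at M06-2X/def2-TZVP, the cyanomethyl member to one of 22.6 kcal/mol; the trifluoromethyl member's is the lower by 5.2 kcal/mol.

At ωB97M-V/def2-TZVP the calculation gives 15.1 kcal/mol for the trifluoromethyl member and 20.0 kcal/mol for the cyanomethyl member: the two lie 4.9 kcal/mol apart, and the trifluoromethyl member has the lower barrier.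

Between M06-2X/def2-TZVP and ωB97M-V/def2-TZVP the two barriers move by -2.3 kcal/mol (the trifluoromethyl member) and -2.6 kcal/mol (the cyanomethyl member); the cyanomethyl member's barrier less the trifluoromethyl member's makes a gap of +5.2 kcal/mol before the change and of +4.9 kcal/mol after, a move of 0.3 kcal/mol.

With 311 pairs of 235 reactions of this class counted, barriers move by 2.3 kcal/mol in the median, gaps by 0.2 kcal/mol, each taken without its sign; in eight of ten pairs the gap moves by 0.4 kcal/mol at most; of the 170 pairs whose gap is called at M06-2X/def2-TZVP, the order at ωB97M-V/def2-TZVP is the same in 158, the reverse in none and too close to call in 12; the count takes in this pair too.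

With a further pair of the class in view, the gap at ωB97M-V/def2-TZVP is usually found within 0.4 kcal/mol of the gap at M06-2X/def2-TZVP; a single barrier is another matter: its median move, 2.3 kcal/mol, is at least twice the gap's, 0.2 kcal/mol; the 0.4 kcal/mol comes from the spread of the gaps' moves and says nothing of the error of either level.

This pair's own move of the gap, 0.3 kcal/mol, lies within the 0.4 kcal/mol that covers eight cases of ten; the trifluoromethyl member has the lower barrier at M06-2X/def2-TZVP and at ωB97M-V/def2-TZVP alike: the order holds.

How often such an estimate holds was counted on some computed cases of the class; for further cases it may hold less often.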